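How high is the barrier of the step `c1c(C(O)=O)s[c:5](c1)[C:8](c1c(C)cc2C(C)(CCC(C)(c2c1)C)C)=[CH2:9].C1CC[CH:3]CC1>>C1CC[CH:3](CC1)[CH2:9][C:8]([c:5]1sc(C(=O)O)cc1)c1cc2C(C)(CCC(C)(C)c2cc1C)C`, and how long is the forming bond C9-C3 at its transition state?

The forecaster could see the structures, the bonds that change, the level, the medium and what was asked; it could see no number of the calculation. In kind, the step is an addition of a carbon radical at the methylene end of a vinyl arene. In the substrate, C8 carries the methylene carbon C9, the thiophene ring through C5, and the other aryl ring. The thiophene ring bears the carboxylic acid group. In the cyclohexyl radical the radical centre is C3. C9-C3 forms, and C9-C8 drops to a single bond. In the product as drawn the radical centre is C8.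

The forecaster reasoned that the step should be clearly exothermic and the transition state early. It judged the cyclohexyl radical to be nucleophilic and the thiophene ring to be electron-poor. The forecaster expected this polar match to lower the barrier. It expected the thiophene ring to carry the delocalization of the developing radical at C8. The forecaster expected the other aryl ring to be less helpful, and it judged that any hindrance near C8 should barely affect attack at the remote C9. The forecaster pictured the cyclohexyl ring held against the large pi system by attraction between the two partners. Part of that attraction should be lost at the saddle point, and the barrier counted here should rise somewhat as a result. For an early transition state it expected C9-C3 to remain long. The forecaster concluded with a single figure for each of the two quantities asked for.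

Now to the calculation, and first the setting: gas-phase electronic energy, with barriers measured from the complex of the two partners. Behind both energies and geometries stands OrbMol v2 (a neural network potential).

The step faces a 5.4 kcal/mol barrier, and the blind guess of 6.5 kcal/mol for the barrier came out 1.1 kcal/mol too high. Overall it has a reaction energy of -34.7 kcal/mol, from start to end of the path. The start is one located arrangement of the partners, in one conformer, which need not be the lowest.

Next come the bonds around the radical centres. The drawn double bond shows C9-C8 of length 1.33 Å at the start of the path, C9-C8 measuring 1.35 Å at the transition state and C9-C8 measuring 1.50 Å at the product end of the path. The link to the thiophene ring shows a C8-C5 separation of 1.47 Å at the reactant end, C8-C5 measuring 1.46 Å in the transition structure and C8-C5 measuring 1.38 Å at the end of the path. The new bond shows C9-C3 measuring 1.54 Å at the product end of the path. The computed saddle point has a C9-C3 separation of 2.39 Å at the saddle, and the guess of 2.35 Å for C9-C3 proved 0.04 Å too short. The potential mimics ωB97M-V in def2-TZVPD.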